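The groups at the reacting atoms can be read straight off the drawing: `C[C@H:5]1[CH:9]=[C:3](c2ccc(Br)cc2)[CH2:7][C:8]1=[O:6]>>C/[CH:5]=[CH:9]\[C:3](c1ccc(Br)cc1)=[CH2:7].[C-:8]#[O+:6]`. C8 is the ketone carbon, carrying O6, and it stands between C5 and C7 in a ring of five carbons. C5 is a stereocentre and bears a methyl group and one hydrogen. C7 is a methylene carbon. Next to C5 stands C9, which bears one hydrogen and is double-bonded to C3, and C3 carries a para-bromophenyl group. As drawn, from left to right, this step is a cheletropic loss of carbon monoxide from a cyclic ketone to a diene. Two bonds break, C5-C8 and C7-C8, and these are the two ring bonds at the ketone carbon. C8 and O6 end up as carbon monoxide, drawn with a triple bond, a formal negative charge on C8 and a formal positive charge on O6. The remaining four ring carbons form an open chain. C5-C9 rises to a double bond, C3-C7 rises to a double bond, and C9-C3 drops to a single bond. In the diene, C5 has lost its stereocentre and its new double bond is drawn cis, with the methyl group and C3 on the same side, while C7 is now a terminal methylene end. In this class one molecule passes through the saddle point; its barriers here are measured from the reactant at its lowest located minimum, at B3LYP-D3(BJ)/def2-SVP, on that level's own geometries and harmonic frequencies, the gas ideal at 1 atm, 298.15 K. Three terms lead from the electronic barrier to the free energy of activation: zero-point energy, thermal enthalpy, and minus the temperature times the entropy, each as a change. In free energy the barrier of this step reads 55.1 kcal/mol, in electronic energy 58.0 kcal/mol: they differ by the correction, -2.9 kcal/mol. The entropy term alone comes to -0.7 kcal/mol: a single molecule keeps its translation and nearly all its rotation on the way to the saddle point. Four in five of 386 counted steps of the class show a correction from -3.6 kcal/mol to -2.4 kcal/mol, median -3.0 kcal/mol; this step's correction lies inside that range. To estimate a further step of this class, take 3.0 kcal/mol off its electronic barrier and expect to be within 0.6 kcal/mol, as for at least four in five counted steps. Checked on this step itself: 55.0 kcal/mol from the rule, 55.1 kcal/mol from the calculation, a distance of 0.1 kcal/mol, inside the margin.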